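`CN(c1ccncc1)n1ccc([CH:1]=[O:7])c1.[MnH:4]<-1<-2(<-[C-]#[O+])(<-[C-]#[O+])<-[NH:5](CC[P:8]1(C)C)CC[P:3]2(C)C`

A: On both sides of this step the pyridine ring, the pyrrole ring and the methyl-bearing nitrogen between them stay whole, and the pincer stays on Mn4.

B: Here are the partners, a pyrrole aldehyde beside a manganese complex: `CN(c1ccncc1)n1ccc([CH:1]=[O:7])c1.[MnH:4]<-1<-2(<-[C-]#[O+])(<-[C-]#[O+])<-[NH:5](CC[P:8]1(C)C)CC[P:3]2(C)C>>CN(c1ccncc1)n1ccc([CH2:1][O-:7])c1.[Mn+:4]<-1<-2(<-[C-]#[O+])(<-[P:3](C)(CC[NH:5]1CC[P:8]2(C)C)C)<-[C-]#[O+]`. The coordinates and energies were computed with a neural network potential named OrbMol v2.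

A: What sits on the metal?

B: In the starting complex Mn4 bears two carbon monoxide ligands and an amine pincer with two dimethylphosphino arms. H4 sits on Mn4 as well, and H5 sits on N5.

A: Which atoms take part?

B: C1 belongs to the aldehyde on the pyrrole ring and carries O7. In the drawing C1-H4 forms while Mn4-H4 breaks. The change drawn is a hydride transfer from manganese to a carbonyl carbon, which gives an ion pair.

A: Which spin state do we take?

B: All three points were computed as singlets.

A: How do the two partners stand at the outset?

B: The two drawn molecules lie together as a single complex at the start.

A: Which distances can we read at the outset and at the finish?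

B: No bond lengths are given for the start and the end, as too few were checked.

A: What does the top look like, then?

B: At the top C1-H4 reads 1.64 Å, and Mn4-H4 is 1.67 Å at the top. O7···H5 is 1.80 Å at the top, and N5-H5 stands at 1.03 Å at the top. O7-C1 stands at 1.25 Å at the top.

A: And around the metal?

B: Mn4-N5 comes to 2.14 Å at the top, and Mn4-P8 stands at 2.24 Å at the top. At the top Mn4-P3 reads 2.23 Å.

A: Where does H4 rest at the finish?

B: At the end H4 still bridges to Mn4, although the drawing gives no bond.

A: And H5, with the two ions?

B: At the end H5 is still on N5 and holds O7, and the two ions lie together as a pair.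

A: Now the energies.

B: OrbMol v2 approximates ωB97M-V/def2-TZVPD; a small network trained at that level on like steps corrected its electronic energies.

A: And the climb?

B: The scale is gas-phase electronic energy, from the starting form. The step takes a climb of 4.5 kcal/mol to the saddle point. The start is one located arrangement of the partners, in one conformer, which need not be the lowest.

A: What does the finish hold?

B: The finish has an activation barrier of 3.3 kcal/mol for the way back. The step ends 1.2 kcal/mol above its start.

A: What about the moving hydrogen?

B: Electronic energies include no zero-point energy, and a hydrogen moves in this step.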